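`Clc1ccccc1[N:2]=[N+:6]=[N-:4].C[C:8]([N+](=O)[O-])=[CH2:7]`

Five atoms make up the ring in which the bonds change: N2, N6 and N4 of the azide, and C7 and C8 of the alkene. Drawn with labels on the reacting atoms: `Clc1ccccc1[N:2]=[N+:6]=[N-:4].C[C:8]([N+](=O)[O-])=[CH2:7]>>C[C@:8]1([N+](=O)[O-])[N:2](c2ccccc2Cl)[N:6]=[N:4][CH2:7]1`.

The azide is a chain of three nitrogens on a benzene ring. N2 carries that ring, N6 is the middle nitrogen with the formal plus charge, and N4 is the terminal nitrogen with the formal minus charge. The benzene ring has a chlorine on the carbon next to the one bearing N2. The alkene has three carbons and a nitro group. C8 is its inner alkene carbon and bears both the methyl group and the nitro group, while C7 is the bare methylene end.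

Two bonds form: N2-C8 joins the aryl-bearing nitrogen to the carbon with the methyl and nitro groups, and N4-C7 joins the terminal nitrogen to the methylene end. N2-N6 drops to a single bond, and C8-C7 drops to a single bond. No bond breaks as drawn. The product has a new ring of five atoms, where C8 now bears four different groups and N2 bears the aryl group and two ring bonds.

The numbers of 31 reactions of our own computing, each, as drawn, a 1,3-dipolar cycloaddition of an azide to an alkene, stand together on a card (a summary in numbers, counted over reactions of one class) of this reaction's class; these reactions all pair an azide with 1,1-dicyanoethene or a 1,1-disubstituted alkene; of each the card counts the path that bonds the substituted carbon of the alkene to the substituted nitrogen of the azide. The level is ωB97M-V/def2-TZVP//B3LYP-D3(BJ)/def2-SVP in the gas phase, the energies are electronic, and a barrier counts from the separated molecules. The barriers on the card centre on a median of 17.8 kcal/mol and, for eight of ten, stay between 16.0 kcal/mol and 20.4 kcal/mol. On its own members, one left out at a time, the card's estimate errs by 1.3 kcal/mol on the mean and stays within two kcal/mol for 77% of them. For this reaction, left out of the count, the card says 17.8 kcal/mol. Computed for this reaction itself, the barrier is 14.8 kcal/mol. The range of eight in ten of the card's barriers has this one under its lower end. At 3.0 kcal/mol too high, the estimate's miss is larger than the card's mean error of 1.3 kcal/mol. At the saddle point, N2-C8 spans 2.17 Å to 2.32 Å over the card's middle eight tenths, is estimated at 2.21 Å and calculated at 2.17 Å; N4-C7 spans 1.88 Å to 2.10 Å over the card's middle eight tenths, is estimated at 2.02 Å and calculated at 2.00 Å. N2-C8 is the longer of the two forming bonds in the card's estimate and in the calculation alike.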